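`C/[N+:2]([O-:4])=[CH:9]/c1cccc(C#N)c1.FC(F)[C:8]#[CH:6]`

The question: where on its path does the transition state of this step lie, and how high is the barrier?

The ring of atoms in which the bonds change has five members: C9, N2, O4, C8 and C6. The reaction as drawn is `C/[N+:2]([O-:4])=[CH:9]/c1cccc(C#N)c1.FC(F)[C:8]#[CH:6]>>C[N:2]1[O:4][C:8](C(F)F)=[CH:6][C@@H:9]1c1cccc(C#N)c1`. As drawn, from left to right, this step is a 1,3-dipolar cycloaddition of a nitrone to an alkyne.

On the left, N2 carries a methyl group and a formal positive charge, O4 is bonded to N2 and carries a formal negative charge, and a double bond joins N2 to C9. C9 carries one hydrogen and an aryl ring with a cyano group. In the second partner a triple bond joins C8, which bears the difluoromethyl group, to C6, which bears a hydrogen.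

Two bonds form: C9-C6 closes one side of the ring, and O4-C8 closes the other. In the drawn ring, O4 is bonded to N2 and to C8, C8 to C6, C6 to C9, and C9 back to N2, so five atoms close. C9-N2 drops to a single bond. C6-C8 is a triple bond in the alkyne and a double bond in the ring. The formal charges on N2 and O4 are gone in the ring. The methyl group stays on N2, the aryl ring on C9 and the difluoromethyl group on C8.

Three matters are open: the place of the transition state on the path, the height of the barrier, and the progress of the bond changes at that place. Two conventions apply to what comes next. The setting, unless another is named: electronic energy, B3LYP-D3(BJ)/def2-SVP, the gas phase, with a barrier measured from the complex of the two partners. By bond order is meant the Wiberg bond order in the IAO basis, by charge the IAO charge.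

The atoms to watch are C9 with C6 and O4 with C8. At 2% of the stretch of the path in which the bonds change, the electronic energy at B3LYP-D3(BJ)/def2-SVP in the gas phase is 8.6 kcal/mol above the complex of the two partners, with C9-C6 at 2.67 Å (bond order 0.05), O4-C8 at 2.48 Å (0.06).

Where does the transition state lie? The transition state lies at 43% of the stretch of the path in which the bonds change.

How high is the barrier? The calculation finds an 18.4 kcal/mol barrier at B3LYP-D3(BJ)/def2-SVP in the gas phase, in electronic energy, above the complex of the two partners. Beside it stands a 19.4 kcal/mol barrier at ωB97M-V/def2-TZVP//B3LYP-D3(BJ)/def2-SVP in the gas phase, in electronic energy, above the complex of the two partners.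

How far have the bond changes come at the transition state? Judged by how far the bond changes have come at the transition state, 33% on average (under 40% early, over 60% late), the transition state is early; the per cent of the stretch says where it lies on the way, which is another measure. Along the path the bonds change in one stage.

Now look again at C9-C6 and O4-C8. At 100% of the stretch of the path in which the bonds change, the electronic energy at B3LYP-D3(BJ)/def2-SVP in the gas phase is 24.9 kcal/mol below the complex of the two partners, with C9-C6 at 1.57 Å (bond order 0.95), O4-C8 at 1.42 Å (0.99). The point at 100% of that stretch is not the path's end: its energy stands 11.6 kcal/mol above the minimum at the product end of the path. The calculation assigns the step a reaction energy of -36.5 kcal/mol at B3LYP-D3(BJ)/def2-SVP in the gas phase, in electronic energy, between the minima at the two ends of the path.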